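What sits on the reacting atoms? The dipole `C/[N+:7]([CH2-:9])=[CH:4]/C` has a methyl group on C4, hydrogens alone on C9 and a methyl group on N7 between them. The alkene `C[C:6](C)=[CH:1]CC#N` has two methyl groups on C6, while C1 bears one hydrogen and a cyanomethyl group. The cyano group stands one methylene away from C1.

Which bonds must form? Two new carbon-carbon bonds are needed, and the ends of the two partners can be paired in two ways. One pairing is drawn in `C/[N+:7]([CH2-:9])=[CH:4]/C.C[C:6](C)=[CH:1]CC#N>>C[N:7]1[CH2:9][C@@H:1](CC#N)[C:6](C)(C)[C@H:4]1C`: C4 joins C6, and C9 joins C1. Paths 1 and 2 go this way. The other pairing is drawn in `C/[N+:7]([CH2-:9])=[CH:4]/C.C[C:6](C)=[CH:1]CC#N>>C[N:7]1[CH2:9][C:6](C)(C)[C@H:1](CC#N)[C@H:4]1C`: C4 joins C1, and C9 joins C6. Paths 3 and 4 go this way. In every path C6-C1 drops to a single bond, and C4-N7 drops to a single bond too. In each drawn product N7 stands in a ring of five atoms.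

What, then, separates two paths with the same pairing? Their names do: with the cyanomethyl group as the reference, paths 2 and 4 are exo, and paths 1 and 3 are endo. Path 2 leads to `C[C@H]1N(C)C[C@@H](CC#N)C1(C)C` and path 1 to `C[C@@H]1N(C)C[C@@H](CC#N)C1(C)C`. Path 3 leads to `C[C@@H]1[C@@H](CC#N)C(C)(C)CN1C` and path 4 to `C[C@H]1[C@@H](CC#N)C(C)(C)CN1C`.

The forecaster reasoned that the cyano group stood too remote from the double bond to activate it. It reasoned that the groups around the forming bonds would then decide the barriers. The forecaster thought that joining C4 to C6 would bring the most substituted atom of each partner together. The forecaster expected that paths 3 and 4 would lie clearly below paths 1 and 2. It judged that the exo path would lie slightly below the endo path in each pair.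

Now the barriers. The setting, unless another is named: electronic energy, ωB97M-V/def2-TZVP//B3LYP-D3(BJ)/def2-SVP, the gas phase, with a barrier measured from the separated molecules. The blind forecast that the barriers would rise in the order path 4, path 3, path 2 and path 1 holds as far as the calculation tells them apart: in rising order of the barrier in electronic energy above the separated molecules at ωB97M-V/def2-TZVP//B3LYP-D3(BJ)/def2-SVP in the gas phase: path 3, 4.1 kcal/mol, and path 4, 4.3 kcal/mol, and path 2, 4.4 kcal/mol, about the same; path 1, 5.6 kcal/mol. At this level, though, the barriers of the two pairings lie closer together than the forecaster expected.

How far apart are the two paths that join C9 to C6? The barrier in electronic energy above the separated molecules at ωB97M-V/def2-TZVP//B3LYP-D3(BJ)/def2-SVP in the gas phase of path 4 and that of path 3 lie 0.2 kcal/mol apart, which counts as about the same. Path 3 and path 4 lie too close to name a winner. And path 2 beside path 3? The barrier in electronic energy above the separated molecules at ωB97M-V/def2-TZVP//B3LYP-D3(BJ)/def2-SVP in the gas phase of path 2 and that of path 3 lie 0.3 kcal/mol apart, which counts as about the same. Then path 1 beside path 3: the barrier in electronic energy above the separated molecules at ωB97M-V/def2-TZVP//B3LYP-D3(BJ)/def2-SVP in the gas phase of path 1 lies 1.5 kcal/mol above that of path 3. Across the four paths the calculation comes to a range of 1.5 kcal/mol between the lowest and the highest value of the barrier in electronic energy above the separated molecules at ωB97M-V/def2-TZVP//B3LYP-D3(BJ)/def2-SVP in the gas phase in the series.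

Next, the saddle points themselves. Charges are IAO charges and bond orders are Wiberg bond orders in the IAO basis, at B3LYP-D3(BJ)/def2-SVP. With those terms fixed, how far have the new bonds come? The transition state is early in all four paths. The two forming bonds have made 27% of their change in bond order on average at the transition state of path 2, and the two forming bonds have made 28% of their change in bond order on average at the transition state of path 1. The two forming bonds have made 26% of their change in bond order on average at the transition state of path 3, and the two forming bonds have made 27% of their change in bond order on average at the transition state of path 4.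

Does one of the two bonds run out in front? C9-C1 and C4-C6 are about equally far along at the transition state of path 2, and at the transition state of path 1, C9-C1 and C4-C6 are about equally far along. For the other pairing, at the transition state of path 3, C9-C6 and C4-C1 are about equally far along, and C9-C6 and C4-C1 are about equally far along at the transition state of path 4. The calculation condenses this into a synchronicity of 0.99 at the transition state of path 2 and a synchronicity of 1.00 at the transition state of path 1. The other pairing comes to a synchronicity of 0.97 at the transition state of path 3 and a synchronicity of 0.94 at the transition state of path 4.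

Where does the charge stand on the alkene carbons? The calculation assigns a charge of -0.01 e on C6 at the transition state of path 2 and a charge of -0.19 e on C1. The next pair of values is a charge of 0.00 e on C6 at the transition state of path 1 and a charge of -0.18 e on C1. For the other pairing, the values are a charge of 0.01 e on C6 at the transition state of path 3 and a charge of -0.18 e on C1. Beside them stand a charge of 0.01 e on C6 at the transition state of path 4 and a charge of -0.19 e on C1.

What energy separates the finished rings from the starting molecules? For the pairing of C9 with C1, the calculation comes to a reaction energy on path 2 of -70.8 kcal/mol in electronic energy between the separate, relaxed molecules of the two sides at ωB97M-V/def2-TZVP//B3LYP-D3(BJ)/def2-SVP in the gas phase. Beside it stands a reaction energy on path 1 of -70.6 kcal/mol in electronic energy between the separate, relaxed molecules of the two sides at ωB97M-V/def2-TZVP//B3LYP-D3(BJ)/def2-SVP in the gas phase. For the pairing of C9 with C6, there is a reaction energy on path 3 of -71.7 kcal/mol in electronic energy between the separate, relaxed molecules of the two sides at ωB97M-V/def2-TZVP//B3LYP-D3(BJ)/def2-SVP in the gas phase. Beside that stands a reaction energy on path 4 of -69.9 kcal/mol in electronic energy between the separate, relaxed molecules of the two sides at ωB97M-V/def2-TZVP//B3LYP-D3(BJ)/def2-SVP in the gas phase.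

A sceptic still has to ask how much of the barrier picture hangs on the method. The geometry's own level supplies a barrier on path 3 of 0.3 kcal/mol in electronic energy above the separated molecules at B3LYP-D3(BJ)/def2-SVP in the gas phase. Next to it comes a barrier on path 4 of 0.4 kcal/mol in electronic energy above the separated molecules at B3LYP-D3(BJ)/def2-SVP in the gas phase. For the other pairing, there is a barrier on path 2 of -0.1 kcal/mol in electronic energy above the separated molecules at B3LYP-D3(BJ)/def2-SVP in the gas phase. Beside that stands a barrier on path 1 of 1.6 kcal/mol in electronic energy above the separated molecules at B3LYP-D3(BJ)/def2-SVP in the gas phase.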